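`O=S(=O)(c1ccccc1)[N:9]=[N+:2]=[N-:7].CC(=O)O[CH:6]=[CH2:8]>>CC(=O)O[C@H:6]1[N:7]=[N:2][N:9](S(=O)(=O)c2ccccc2)[CH2:8]1`

`O=S(=O)(c1ccccc1)[N:9]=[N+:2]=[N-:7].N#CC[CH:6]=[CH2:8]>>N#CC[C@@H:6]1[N:7]=[N:2][N:9](S(=O)(=O)c2ccccc2)[CH2:8]1`

Read from left to right, both reactions drawn here are of one class: each is a 1,3-dipolar cycloaddition of an azide to an alkene.

The one change between the two structures is the group on C6. In the acetoxy member, C6 carries the oxygen of an acetate, and the alkene is vinyl acetate. In the cyanomethyl member, C6 carries a methylene bearing a cyano group, and the alkene is allyl cyanide. The other partner is the same in both: benzenesulfonyl azide, a phenyl ring on a sulfonyl group whose sulfur holds the azide chain. N9 is the nitrogen on sulfur, N2 the central nitrogen with a formal plus charge, and N7 the terminal nitrogen with a formal minus charge. In both alkenes, C8 is the bare methylene end, and C6 has one hydrogen plus the varied group.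

Both members make the same two new bonds: N9-C8 forms and N7-C6 forms. No bond is drawn as breaking outright. C8-C6 drops to a single bond, and N9-N2 drops to a single bond. The varied group sits directly on C6, an atom that gains a bond, and the sulfonyl group stays on N9 at the other end of the azide chain. Each product is a five-membered triazoline ring of C6, N7, N2, N9 and C8, with a double bond between N7 and N2 and no formal charges. One ring carries the acetoxy group on C6, the other the cyanomethyl group.

Each structure is the one optimised in the gas phase, with the solvent model added by a single-point calculation; at 1.0 kcal/mol or less a gap counts as too close to call; every barrier below is an electronic energy at B3LYP-D3(BJ)/def2-SVP; the zero of both barriers is the separated molecules. For the acetoxy member the barrier in the gas phase is 15.0 kcal/mol, for the cyanomethyl member it is 11.3 kcal/mol: the cyanomethyl member has the lower barrier, by 3.7 kcal/mol. The acetoxy member's barrier stands at 15.9 kcal/mol and the cyanomethyl member's at 12.5 kcal/mol in a conductor-like polarizable continuum model of toluene: the cyanomethyl member has the lower barrier, by 3.4 kcal/mol. The change from the gas phase to the conductor-like model of toluene moves the acetoxy member's barrier by +0.9 kcal/mol and the cyanomethyl member's by +1.2 kcal/mol; the gap, the cyanomethyl member's barrier less the acetoxy member's, goes from -3.7 kcal/mol to -3.4 kcal/mol: a move of 0.3 kcal/mol. With 490 pairs of 505 reactions of this class counted, a barrier's move has a median size of 0.8 kcal/mol, a gap's move one of 0.3 kcal/mol, and eight of ten gaps move by no more than 0.6 kcal/mol; 278 of the pairs have a gap that is called in the gas phase: in the conductor-like model of toluene the order is kept in 253 of these, turned round in none and too close to call in 25; this pair is among those counted. For a further pair of this class, carry the gap over from the gas phase to the conductor-like model of toluene unchanged and allow 0.6 kcal/mol, which covers eight cases of ten; a single barrier is another matter: its median move, 0.8 kcal/mol, is at least twice the gap's, 0.3 kcal/mol; none of these numbers says how accurate the continuum model is. This pair's own move of the gap, 0.3 kcal/mol, lies within the 0.6 kcal/mol that covers eight cases of ten; the order of the two holds, with the cyanomethyl member the lower in the gas phase as in the conductor-like model of toluene.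

How often such an estimate holds was counted on some computed cases of the class; for further cases it may hold less often.

Outside that comparison, on the same geometries, the more reliable ωB97M-V/def2-TZVP gives gas-phase barriers of 22.1 kcal/mol for the acetoxy member and 18.3 kcal/mol for the cyanomethyl member.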